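`COc1ccc([C:5](=[CH2:7])[CH2:2][Se@@:6](C)=[O:9])cc1`

At the reactant end of the path, the selenium atom Se6 carries three groups: a methyl group, the doubly bonded oxygen O9 and the methylene carbon C2. C2 is joined to C5, and C5 bears a benzene ring and a double bond to the terminal methylene carbon C7. The ring has a methoxy group para to C5, and ring and methoxy group are drawn alike on both sides of the reaction. The reaction as drawn is `COc1ccc([C:5](=[CH2:7])[CH2:2][Se@@:6](C)=[O:9])cc1>>COc1ccc([C:5]([CH2:7][O:9][Se:6]C)=[CH2:2])cc1`.

The step drawn here, read from left to right, is a [2,3]-sigmatropic rearrangement of an allylic sulfoxide or selenoxide (the Mislow-Evans type).

Reading the two sides against each other gives the changes. C7-O9 forms and C2-Se6 breaks. C5-C2 rises to a double bond, C7-C5 drops to a single bond, and Se6-O9 drops to a single bond. On the right, Se6 has two single bonds, one to O9 and one to its methyl group, and O9 is joined to C7. The reacting atoms C7, C5, C2, Se6 and O9 form a ring of five atoms at the transition state.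

Now the path, from the reactant end onward. Energies are given in electronic energy at B3LYP-D3(BJ)/def2-SVP in the gas phase, unless something else is named, and a barrier is counted from the minimum at the reactant end of the path. By bond order is meant the Wiberg bond order in the IAO basis. The atoms to look at are C7 and O9 on one side, C2 and Se6 on the other. The point at 24% of the stretch of the path in which the bonds change has an electronic energy at B3LYP-D3(BJ)/def2-SVP in the gas phase of 6.2 kcal/mol above the minimum at the reactant end of the path, with 2.44 Å for C7-O9 (bond order 0.13), 2.25 Å for C2-Se6 (0.63).

Where does the transition state lie? The transition state is reached at 47% of the stretch of the path in which the bonds change. Judged by how far the bond changes have come, the transition state is early. Along the path the bonds change in one stage.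

How high does the transition state stand over the reactant end? The climb to it comes out as a barrier in electronic energy above the minimum at the reactant end of the path at B3LYP-D3(BJ)/def2-SVP in the gas phase that comes to 9.3 kcal/mol. Beside it stands a barrier in electronic energy above the minimum at the reactant end of the path at ωB97M-V/def2-TZVP//B3LYP-D3(BJ)/def2-SVP in the gas phase that comes to 17.1 kcal/mol.

What do C7-O9 and C2-Se6 look like once the transition state lies behind the atoms, and how much energy is still to come? The point at 74% of the stretch of the path in which the bonds change has an electronic energy at B3LYP-D3(BJ)/def2-SVP in the gas phase of 1.5 kcal/mol above the minimum at the reactant end of the path, with 1.69 Å for C7-O9 (bond order 0.74), 2.68 Å for C2-Se6 (0.17). The path goes on beyond the point at 74% of that stretch: the energy there is still 20.8 kcal/mol above the minimum at the product end of the path. The step as a whole carries a reaction energy of -19.3 kcal/mol in electronic energy between the minima at the two ends of the path at B3LYP-D3(BJ)/def2-SVP in the gas phase.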